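At the reactant end of the path, before any bond has started to change, the two partners are separate molecules. One is `[CH:4]#[N+:8][CH2-:1]`, a chain of three heavy atoms. C4 carries one hydrogen and is joined to N8 by a triple bond. N8 carries the formal positive charge and has no hydrogen. C1 is a methylene end, joined to N8 by a single bond, and it carries the formal negative charge. The other partner is `Fc1cccc([C:9]#[CH:5])c1`, a terminal alkyne. C5 carries one hydrogen and C9 carries the aryl ring, which bears a fluorine atom in the meta position to the ring carbon attached to C9. The reaction as drawn is `[CH:4]#[N+:8][CH2-:1].Fc1cccc([C:9]#[CH:5])c1>>Fc1cccc([C:9]2=[CH:5][CH:4]=[N:8][CH2:1]2)c1`. The step drawn here, read from left to right, is a 1,3-dipolar cycloaddition of a nitrile ylide to an alkyne.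

Reading the two sides of the drawing atom by atom settles what has to happen. On the left, C4 and C5 stand in different molecules, and the same is true of C1 and C9. On the right, C4-C5 is a new bond and C1-C9 is a new bond. Two bonds form, and the drawing shows no bond breaking. The hydrogen-bearing end of the ylide, C4, is joined to the hydrogen-bearing end of the alkyne, C5. The methylene end, C1, is joined to the aryl-bearing carbon, C9.

The bonds already present are redrawn as well. C5-C9 is a triple bond on the left and a double bond on the right. The carbon-nitrogen triple bond of the ylide appears as a carbon-nitrogen double bond in the product. N8-C1 is drawn single on both sides.

The product, `Fc1cccc([C:9]2=[CH:5][CH:4]=[N:8][CH2:1]2)c1`, holds a five-membered ring with one nitrogen atom, and it carries no formal charges. Going round this ring, the atoms run C9, C5, C4, N8, C1 and back to C9. Of the four carbon atoms at which new bonds form, C4 and C5 each bear one hydrogen, C1 bears two, and C9 alone bears a group other than hydrogen, the aryl ring. The fluorine atom stands on that aryl ring, away from the reacting atoms, and the aryl ring is drawn alike on both sides.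

A bond's progress is the share made of its change in Wiberg bond order from end to end of the path; the energies, electronic, in the gas phase, at B3LYP-D3(BJ)/def2-SVP, count from the complex of the two partners. 9.1 kcal/mol up to the saddle point, -90.0 kcal/mol from end to end of the path. The saddle point in numbers: C4-C5 2.32 Å (bond order 0.26) and C1-C9 2.58 Å (bond order 0.17). At the saddle point the two forming bonds have come 19% of their way on the mean; its class, 207 steps computed alike, has a median of 19%, with eight of ten from 16% to 20%: this step lies at that median. Halved at the median of their reaction energies, -86.8 kcal/mol, these steps show a median of 18% at the saddle points of the more downhill half and of 19% in the other half: within a point of each other: in this class the two halves do not part; this step is of the more downhill half. Beside two other classes computed alike, from the most downhill on, each with its median reaction energy and the median of how far the bonds have come at its saddle points: this step's own class, 207 steps: -86.8 kcal/mol, 19%; 119 steps of the kind a [2+2] cycloaddition of two ketenes to a 4-alkylidene beta-lactone (the diketene type): -30.8 kcal/mol, 33%; 422 steps of the kind a Diels-Alder reaction of an azine with an alkene: -5.7 kcal/mol, 42%. A next step of this step's class has 3 points to allow for around the class's median: eight of ten or more of its steps keep within that. At the more reliable ωB97M-V/def2-TZVP the median reaction energy for the Diels-Alder reaction of an azine with an alkene would be about -12 kcal/mol in place of -5.7 kcal/mol.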